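The ethoxycarbonyl member is the reaction `CC[N:5]=[N+:3]=[N-:7].CCOC(=O)C[C:2]#[CH:4]>>CCOC(=O)C[c:2]1[n:5](CC)[n:3][n:7][cH:4]1`. In the trifluoromethyl member the same azide, `CC[N:5]=[N+:3]=[N-:7]`, meets the alkyne `[CH:4]#[C:2]CC(F)(F)F`. In both, N5, the nitrogen that bears the ethyl group, closes onto C2, and the terminal nitrogen N7 closes onto C4, the alkyne carbon that carries hydrogen. The product is a triazole, a ring of five atoms. C2 carries a methylene in both members, and that methylene bears the group that changes. The methylene stands between the changed group and C2, and the two reactions are otherwise alike.

What should such a change do to the barrier? The forecaster reasoned that the saturated methylene would keep either group from conjugating with the triple bond. It reasoned that only an inductive pull through the methylene would remain, and that this pull would be stronger for the trifluoromethyl group. The forecaster expected the spacer to attenuate the difference, and it expected the two barriers to come out about the same, with a small residual gap favouring the trifluoromethyl member.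

Unless something else is named, barriers are counted from the separated molecules and given in electronic energy, in the gas phase, at ωB97M-V/def2-TZVP//B3LYP-D3(BJ)/def2-SVP. On the two barriers, the blind forecast that the two barriers would come out about the same does not hold: the barrier in electronic energy above the separated molecules at ωB97M-V/def2-TZVP//B3LYP-D3(BJ)/def2-SVP in the gas phase for the ethoxycarbonyl member, 17.0 kcal/mol, is lower than that for the trifluoromethyl member, 18.9 kcal/mol. The blind forecast of 0.5 kcal/mol for the gap between the two barriers in electronic energy above the separated molecules at ωB97M-V/def2-TZVP//B3LYP-D3(BJ)/def2-SVP in the gas phase came out 1.4 kcal/mol too small. Across the pair, the barrier in electronic energy above the separated molecules at ωB97M-V/def2-TZVP//B3LYP-D3(BJ)/def2-SVP in the gas phase of the ethoxycarbonyl member lies 1.9 kcal/mol below that of the trifluoromethyl member.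

How far have the forming bonds come at the transition state? Bond orders are Wiberg bond orders in the IAO basis, at B3LYP-D3(BJ)/def2-SVP. The transition state is early in both members, and the two members are about the same in the mean share of their change in bond order that the two forming bonds have made and the synchronicity, all at the transition state. Within each member, N7-C4 and N5-C2 are about equally far along at the transition state of the ethoxycarbonyl member, and N7-C4 and N5-C2 are about equally far along at the transition state of the trifluoromethyl member.

What of the lengths? The methylene stands on C2. The bond to look at next is N5-C2. The optimised structures have N5-C2 at 2.23 Å at the transition state of the ethoxycarbonyl member and N5-C2 at 2.20 Å at the transition state of the trifluoromethyl member.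

At the terminal carbon the question passes to N7-C4. Here N7-C4 at the transition state of the ethoxycarbonyl member, 2.11 Å, is shorter than that bond at the transition state of the trifluoromethyl member, 2.16 Å.

Where does the step end? Both paths end at a triazole, and the reaction energy in electronic energy between the separate, relaxed molecules of the two sides at ωB97M-V/def2-TZVP//B3LYP-D3(BJ)/def2-SVP in the gas phase for the trifluoromethyl member, -76.1 kcal/mol, is higher than that for the ethoxycarbonyl member, -77.7 kcal/mol.

Taken at the geometry's own level, the barrier in electronic energy above the separated molecules at B3LYP-D3(BJ)/def2-SVP in the gas phase for the trifluoromethyl member, 13.3 kcal/mol, is higher than that for the ethoxycarbonyl member, 10.3 kcal/mol.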